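Reactant end of the path, every bond still as drawn on the left: `F[C:13]1=[CH:9][CH2:7][CH2:8][CH:12]=[CH:1]1.N#C/[CH:10]=[CH:5]\C#N>>F[c:13]1[cH:9][cH:7][cH:8][cH:12][cH:1]1.N#C[CH2:10][CH2:5]C#N`. As drawn, from left to right, this step is a transfer of two hydrogens from a dihydroarene to an alkene, drawn as one step.

Start with the ring partner, `F[C:13]1=[CH:9][CH2:7][CH2:8][CH:12]=[CH:1]1`. It is a six-membered carbon ring, and going round it gives C13, C9, C7, C8, C12, C1 and back to C13. C13-C9 and C12-C1 are the two drawn double bonds, joined through the drawn single bond C1-C13. C7 and C8 are the two saturated ring carbons. They are bonded to each other and each carries two hydrogens. The pair that moves is H7 on C7 and H8 on C8. The one substituent on the ring is the fluorine, and it stands on C13, which is neither of the carbons giving up a hydrogen. C13 is two ring bonds from C7, by way of C9, and three ring bonds from C8. The direct ring neighbours of the reacting carbons are C9 for C7 and C12 for C8, each a double-bond carbon with one hydrogen.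

The other partner is `N#C/[CH:10]=[CH:5]\C#N`, an alkene with the double bond C10-C5. Each of these two carbons bears one hydrogen and one cyano group, so both receiving carbons carry a cyano group directly.

Now the bookkeeping. Two bonds form, H7-C10 and H8-C5, and two break, H7-C7 and C8-H8. H7 travels from C7 to C10, and H8 travels from C8 to C5. The two hydrogens therefore leave adjacent ring carbons and arrive on adjacent alkene carbons. C10-C5 drops to a single bond, which gives `N#C[CH2:10][CH2:5]C#N`, a saturated dinitrile with two hydrogens on each of C10 and C5. On the ring side, C7 and C8 keep one hydrogen each and become ring carbons of `F[c:13]1[cH:9][cH:7][cH:8][cH:12][cH:1]1`, which is fluorobenzene. C7-C8, C7-C9, C8-C12 and C1-C13, all drawn single on the left, gain double-bond character. C12-C1 and C13-C9, drawn double on the left, end up as bonds of the benzene ring. The carbon-fluorine bond and the two cyano groups stand as drawn on both sides.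

Counted from the complex of the two partners, the energies are electronic, at B3LYP-D3(BJ)/def2-SVP in the gas phase; how far a bond has come is measured by the share made of its change in Wiberg bond order from end to end of the path. The barrier comes to 29.6 kcal/mol, the reaction energy to -37.3 kcal/mol. The saddle point has H7-C10 at 1.47 Å (bond order 0.37), H8-C5 at 1.50 Å (bond order 0.34), H7-C7 at 1.30 Å (bond order 0.54) and C8-H8 at 1.28 Å (bond order 0.56). At the saddle point the four forming and breaking bonds have come 40% of their way on the mean; its class, 33 steps computed alike, has a median of 40%, with eight of ten from 39% to 41%: this step lies at that median. Cut in two at their median reaction energy, -39.0 kcal/mol, these steps stand so: the more downhill half has its saddle points at a median of 40%, the other half at 41%: within a point of each other: in this class the two halves do not part; this step is of the less downhill half. Taken class by class, 154 classes computed alike: the classes' saddle points lie at a median of 26% in the third with the most downhill median reaction energies (-108.0 kcal/mol to -35.0 kcal/mol), 39% in the middle third, 51% in the third at the uphill end (-10.0 kcal/mol to +38.3 kcal/mol); this step's class, at -39.0 kcal/mol, belongs to the first third; for related steps textbooks know this direction, the more downhill the earlier the saddle point, as the Hammond postulate. Eight of ten or more of the steps of this step's class keep within one point of its median; allow for as much on a next step of the class. B3LYP-D3(BJ)/def2-SVP puts this step's barrier too low: on the same geometries ωB97M-V/def2-TZVP gives 38.2 kcal/mol.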